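`C/[C:4](C1OCCO1)=[S+:3]\[O-:6].C[C:9]#[CH:8]`

Start with what sits on the atoms that react. C4 carries a methyl group and a dioxolane ring, attached through the ring carbon that stands between its two oxygens. C4 is double-bonded to S3, and S3 carries O6; as drawn, S3 has the formal plus charge and O6 the formal minus. Across the C4-S3 double bond, the methyl group is drawn cis to O6 and the dioxolane ring trans to it. With labels, this molecule is `C/[C:4](C1OCCO1)=[S+:3]\[O-:6]`.

The other molecule is propyne, `C[C:9]#[CH:8]`. Its triple bond runs between C9, which carries a methyl group, and the terminal carbon C8, which carries one hydrogen.

The whole step, as drawn, is `C/[C:4](C1OCCO1)=[S+:3]\[O-:6].C[C:9]#[CH:8]>>C[C@:4]1(C2OCCO2)[S:3][O:6][CH:8]=[C:9]1C`. C4-C9 forms, joining the methyl-bearing carbon of the triple bond to the carbon that carries the dioxolane ring. O6-C8 forms, joining the oxygen to the terminal carbon. C4-S3 drops to a single bond, and C9-C8 drops to a double bond.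

The product is `C[C:9]1=[CH:8][O:6][S:3][C@:4]1(C)C1OCCO1`, drawn with no formal charges. Its new ring has five members: C4, S3, O6, C8 and C9, in that order, closing back on C4. C4 keeps its methyl group and its dioxolane ring, and its other two bonds go to S3 and C9. Those four different groups make C4 a stereocentre, drawn here in one configuration. C9 keeps its methyl group and C8 keeps its hydrogen, on the two ends of the ring's double bond. S3 stands between C4 and O6. The dioxolane ring comes through intact, as a substituent on C4.

33 reactions that we have computed ourselves make up a card of this reaction's class: each, as drawn, a 1,3-dipolar cycloaddition of a sulfine (a thiocarbonyl oxide) to an alkyne, each with a path that joins its two ends; all of them are computed here along the path that bonds the substituted carbon of the alkyne to the carbon end of the dipole, and vary in the group trans to the oxygen on the thiocarbonyl S-oxide's methyl-bearing carbon and in the group on the triple bond. At ωB97M-V/def2-TZVP//B3LYP-D3(BJ)/def2-SVP in the gas phase, all energies are electronic; a barrier counts from the separated molecules. On the card the middle eight tenths of the barriers run from 17.0 kcal/mol to 23.7 kcal/mol, around a median of 19.5 kcal/mol. How far such an estimate carries, the members show: left out in turn and given the median of the others, they are missed by 1.9 kcal/mol on the mean; for 64% of them the estimate lies within two kcal/mol. The card's estimate for this reaction, made without it, comes to 19.5 kcal/mol. Computed for this reaction itself, the barrier is 27.3 kcal/mol. Against the card's middle eight tenths this barrier lies over the span's upper end. At 7.8 kcal/mol too low, the estimate's miss is larger than the card's mean error of 1.9 kcal/mol. At the saddle point, C4-C9 measures 2.32 Å to 2.54 Å in eight of ten of the card's reactions, 2.42 Å by the card's estimate and 2.24 Å in the calculation; O6-C8 measures 1.90 Å to 2.04 Å in eight of ten of the card's reactions, 1.97 Å by the card's estimate and 2.12 Å in the calculation. The saddle point is early, judged by how far the bond changes have come.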